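`CC/[N:2]=[C:3](\COC(C)=O)[N:4](C)[C:6](C)=O`

Let us start with what stays the same in both reactions. C3 stands between two nitrogens, N2 carrying an ethyl group and N4 carrying a methyl group, and the acetyl carbon C6 is bonded to N4. We draw the acetoxymethyl member as `CC/[N:2]=[C:3](\COC(C)=O)[N:4](C)[C:6](C)=O>>CC[N:2](/[C:3](COC(C)=O)=[N:4]/C)[C:6](C)=O` and the hydrogen member as `CC/[N:2]=[CH:3]/[N:4](C)[C:6](C)=O>>CC[N:2](/[CH:3]=[N:4]/C)[C:6](C)=O`. In each, C6 moves across from N4 to N2: C6-N2 forms, C6-N4 breaks, N4-C3 rises to a double bond and C3-N2 drops to a single bond.

The one change sits on C3: a hydrogen in one member, an acetoxymethyl group in the other. C3 itself neither gains nor loses a bond, but both of its bonds to nitrogen change order, and it is the direct neighbour of N2 and N4, the two atoms where C6 makes and breaks its bonds. So we have some questions for the board. How high is the barrier in each member? Does the group on C3 reach C6-N4, C6-N2, or both? Where does the step end?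

We keep one convention throughout: the level is ωB97M-V/def2-TZVP//B3LYP-D3(BJ)/def2-SVP in the gas phase and the energies are given in electronic energy, unless something else is named; a barrier is counted from the reactant at its lowest located minimum. On the barrier, from the hydrogen member to the acetoxymethyl member the barrier in electronic energy above the reactant at its lowest located minimum at ωB97M-V/def2-TZVP//B3LYP-D3(BJ)/def2-SVP in the gas phase goes down by 7.4 kcal/mol, from 41.6 kcal/mol to 34.2 kcal/mol.

Now the two transition states. We take C6-N4 to begin with, the bond that C6 is leaving. The hydrogen member shows C6-N4 at 1.72 Å at the transition state of the hydrogen member, and the acetoxymethyl member shows C6-N4 at 1.69 Å at the transition state of the acetoxymethyl member.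

Then we set the new bond, C6-N2, beside it in each member. In the calculation, C6-N4 at the transition state of the hydrogen member, 1.72 Å, is shorter than C6-N2, 1.77 Å. For the other structure, C6-N2 at the transition state of the acetoxymethyl member, 1.75 Å, is longer than C6-N4, 1.69 Å.

How far has each bond come? The bond orders are of Wiberg's kind, in the IAO basis, at B3LYP-D3(BJ)/def2-SVP. Across the pair, the two members are about the same in the C6-N2 distance, the share of its change in bond order that C6-N2 has made and the share of its change in bond order that C6-N4 has made, all at the transition state. Looking inside each member, C6-N2 and C6-N4 are about equally far along at the transition state of the hydrogen member. Likewise, C6-N2 and C6-N4 are about equally far along at the transition state of the acetoxymethyl member. Along the path, the transition state is central in both members.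

And where does the step end? The reaction energy in electronic energy between the separate, relaxed molecules of the two sides at ωB97M-V/def2-TZVP//B3LYP-D3(BJ)/def2-SVP in the gas phase for the hydrogen member, -0.5 kcal/mol, and that for the acetoxymethyl member, -0.5 kcal/mol, are about the same.

Back at the barriers, the barrier in electronic energy above the reactant at its lowest located minimum at B3LYP-D3(BJ)/def2-SVP in the gas phase for the acetoxymethyl member, 31.4 kcal/mol, is lower than that for the hydrogen member, 40.8 kcal/mol.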